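`C1CC1[N+:3](=[CH2:9])[O-:4].COB(OC)[C:2]#[CH:1]>>COB(OC)[C:2]1=[CH:1][O:4][N:3](C2CC2)[CH2:9]1`

`C=CC[N+:3](=[CH2:9])[O-:4].COB(OC)[C:2]#[CH:1]>>C=CC[N:3]1[CH2:9][C:2](B(OC)OC)=[CH:1][O:4]1`

The two reactions drawn here belong to one class: read from left to right, each is a 1,3-dipolar cycloaddition of a nitrone to an alkyne.

The two reactions differ in one group, the substituent on N3 of the nitrone: a cyclopropyl ring in the cyclopropyl member, an allyl group in the allyl member. In each nitrone, N3 carries a formal positive charge and is double-bonded to the methylene carbon C9 and single-bonded to O4, which carries a formal negative charge. The partner in both reactions is one terminal alkyne: C1 bears a hydrogen, and C2 bears a dimethoxyboryl group. In both members two bonds form, C9-C2 and O4-C1, and no bond breaks as drawn. C9-N3 drops to a single bond, and C2-C1 drops to a double bond. The varied group sits on N3, which gains no new bond and stands next to C9 and O4, the two nitrone atoms that do. The cyclopropyl ring is attached to N3 through one ring carbon; the allyl group is attached through its methylene carbon, which separates its carbon-carbon double bond from N3. Each product is a neutral ring of five atoms, running O4, N3, C9, C2, C1, with a double bond between C2 and C1, the dimethoxyboryl group on C2 and the intact varied group on N3.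

The kind of energy and the level stay the same throughout: electronic energy, at B3LYP-D3(BJ)/def2-SVP; which barrier is the lower is said only for gaps over 1.0 kcal/mol; both members' barriers are counted from the separated molecules; both media use one set of geometries, optimised in the gas phase.

In the gas phase the barrier is 6.6 kcal/mol for the cyclopropyl member and 5.2 kcal/mol for the allyl member: the allyl member has the lower barrier, by 1.4 kcal/mol.

In a conductor-like polarizable continuum model of acetonitrile the calculation gives 9.5 kcal/mol for the cyclopropyl member and 8.7 kcal/mol for the allyl member: 0.8 kcal/mol apart, and so too close to call.

From the gas phase to the conductor-like model of acetonitrile the cyclopropyl member's barrier moves by +2.9 kcal/mol and the allyl member's by +3.5 kcal/mol; the gap between the two, counted as the allyl member's barrier less the cyclopropyl member's, changes from -1.4 kcal/mol to -0.8 kcal/mol, by 0.6 kcal/mol.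

Among 334 counted pairs that 339 reactions of the class form, barriers move by 4.0 kcal/mol in the median, gaps by 0.4 kcal/mol, each taken without its sign; in eight of ten pairs the gap moves by 0.8 kcal/mol at most; the order that is called in the gas phase, in 224 pairs, stands in the conductor-like model of acetonitrile in 197, is turned round in 1 and is too close to call in 26; this pair is among those counted.

When a further pair of the class is taken up, carry the gap over from the gas phase to the conductor-like model of acetonitrile unchanged and allow 0.8 kcal/mol, which covers eight cases of ten; a single barrier is another matter: its median move, 4.0 kcal/mol, is at least twice the gap's, 0.4 kcal/mol; these numbers are on the change of medium alone, not on how true the continuum model is.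

Worked on this pair: a move of 0.6 kcal/mol, within the allowance of 0.8 kcal/mol; and the order that is called in the gas phase cannot be called in the conductor-like model of acetonitrile.

How often such an estimate holds was counted on some computed cases of the class; for further cases it may hold less often.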